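Let me read the drawing before anything else. The diene is `CC/[CH:8]=[CH:1]/[CH:7]=[CH2:2]`. An ethyl group sits on C8, at one end of the diene. C2, at the other end, carries only hydrogens. The aldehyde is `c1coc(C[CH:6]=[O:9])c1`. C6 is the carbonyl carbon, double-bonded to O9. C6 also carries a methylene group, and that methylene links it to a furan ring. So the two ends of the diene differ, and the two ends of the carbonyl differ too. That gives me a fork.

The meta branch is `CC/[CH:8]=[CH:1]/[CH:7]=[CH2:2].c1coc(C[CH:6]=[O:9])c1>>CC[C@@H:8]1[CH:1]=[CH:7][CH2:2][C@H:6](Cc2ccco2)[O:9]1`. Here C2-C6 forms and C8-O9 forms. The ortho branch is `CC/[CH:8]=[CH:1]/[CH:7]=[CH2:2].c1coc(C[CH:6]=[O:9])c1>>CC[C@H:8]1[CH:1]=[CH:7][CH2:2][O:9][C@H:6]1Cc1ccco1`. Here C8-C6 forms and C2-O9 forms. On both branches C6-O9, C1-C8 and C2-C7 drop to single bonds and C1-C7 rises to a double bond. Each branch splits again by name. The endo meta path gives `CC[C@@H]1C=CC[C@H](Cc2ccco2)O1`. The endo ortho path gives `CC[C@H]1C=CCO[C@H]1Cc1ccco1`. The exo ortho path gives `CC[C@H]1C=CCO[C@@H]1Cc1ccco1`. The exo meta path gives `CC[C@H]1C=CC[C@H](Cc2ccco2)O1`. I now have four paths from one pair of molecules.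

Now for what the structures should do. The forecaster reasoned that the ethyl group on C8 would push the largest frontier coefficient of the diene onto C2. It reasoned that the accepting orbital of the aldehyde would be concentrated on C6. The forecaster expected that C2 and C6 would make the strongest early interaction. It thought that this pairing would join the branched end of the diene to the small oxygen. The forecaster judged that the ortho paths would suffer because two substituted carbons would have to meet. The forecaster argued that the saturated tether on C6 would give the endo arrangement little gain. It thought that exo would be slightly preferred on both branches. The forecaster expected that the barriers would rise from exo meta through endo meta and exo ortho to endo ortho.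

Unless the sentence names something else, read every energy as electronic energy at ωB97M-V/def2-TZVP on geometries from B3LYP-D3(BJ)/def2-SVP in the gas phase and every barrier as measured from the separated molecules. On the four barriers: the blind forecast that the barriers would rise in the order the exo meta path, the endo meta path, the exo ortho path and the endo ortho path does not hold: in rising order of the barrier in electronic energy above the separated molecules at ωB97M-V/def2-TZVP//B3LYP-D3(BJ)/def2-SVP in the gas phase: the endo meta path, 20.3 kcal/mol, and the exo meta path, 21.2 kcal/mol, about the same; the endo ortho path, 23.6 kcal/mol; the exo ortho path, 25.2 kcal/mol.

I hold the two meta paths side by side. The barrier in electronic energy above the separated molecules at ωB97M-V/def2-TZVP//B3LYP-D3(BJ)/def2-SVP in the gas phase of the exo meta path and that of the endo meta path lie 0.9 kcal/mol apart, which counts as about the same. The endo meta path and the exo meta path lie too close to name a winner. Then I set the ortho paths against the endo meta path. The barrier in electronic energy above the separated molecules at ωB97M-V/def2-TZVP//B3LYP-D3(BJ)/def2-SVP in the gas phase of the endo ortho path lies 3.3 kcal/mol above that of the endo meta path. The barrier in electronic energy above the separated molecules at ωB97M-V/def2-TZVP//B3LYP-D3(BJ)/def2-SVP in the gas phase of the exo ortho path lies 4.9 kcal/mol above that of the endo meta path. Across all four I note a range of 4.9 kcal/mol between the lowest and the highest value of the barrier in electronic energy above the separated molecules at ωB97M-V/def2-TZVP//B3LYP-D3(BJ)/def2-SVP in the gas phase in the series.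

Now I look inside the saddle points. On all four paths the reacting atoms form a ring of six atoms. Charges are IAO charges and bond orders are Wiberg bond orders in the IAO basis, at B3LYP-D3(BJ)/def2-SVP. The transition state is central in all four paths. How far have the forming bonds come? On average the two forming bonds stand at 41% of their change in bond order at the transition state of the endo meta path. At the transition state of the endo meta path, C2-C6 is further along than C8-O9. I carry the same question to the ortho side. On average the two forming bonds stand at 44% of their change in bond order at the transition state of the endo ortho path. On average the two forming bonds stand at 43% of their change in bond order at the transition state of the exo ortho path. Back on the meta side, on average the two forming bonds stand at 41% of their change in bond order at the transition state of the exo meta path.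

Do the two forming bonds move evenly? In rising order of the synchronicity at the transition state: the endo meta path, 0.76; the exo meta path, 0.84; the endo ortho path, 0.91, and the exo ortho path, 0.92, about the same.

Then I turn to the charges. I begin with O9, the carbonyl oxygen. In rising order of the charge on O9 at the transition state: the endo meta path, -0.49 e; the exo meta path, -0.46 e, and the endo ortho path, -0.44 e, and the exo ortho path, -0.44 e, about the same. Next come the carbons that bond. I read -0.29 e on C2 at the transition state of the endo meta path, with 0.03 e on C8 and 0.17 e on C6. On the ortho side I read -0.13 e on C8 at the transition state of the endo ortho path, with -0.13 e on C2 and 0.17 e on C6. I add -0.14 e on C8 at the transition state of the exo ortho path, with -0.12 e on C2 and 0.15 e on C6. I finish the set with -0.31 e on C2 at the transition state of the exo meta path, beside 0.04 e on C8 and 0.16 e on C6.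

Now the reaction energies. In rising order of the reaction energy in electronic energy between the separate, relaxed molecules of the two sides at ωB97M-V/def2-TZVP//B3LYP-D3(BJ)/def2-SVP in the gas phase: the endo meta path, -31.3 kcal/mol, and the exo meta path, -30.9 kcal/mol, about the same; the endo ortho path, -27.5 kcal/mol, and the exo ortho path, -27.3 kcal/mol, about the same. Does the reaction energy go along with the barrier here? Among the four paths, in every pair that differs in both, the lower barrier in electronic energy above the separated molecules at ωB97M-V/def2-TZVP//B3LYP-D3(BJ)/def2-SVP in the gas phase goes with the lower reaction energy between the separate, relaxed molecules of the two sides; in one further pair the barrier differs though the reaction energy does not.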